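`C[c:3]1c(=O)o[cH:7][cH:1][cH:5]1.CO[C:8]#[CH:9]>>CO[C:8]1=[CH:9][C@@:3]2(C)C(=O)O[C@@H:7]1[CH:1]=[CH:5]2`

`O=c1o[cH:7][cH:1][cH:5][c:3]1C(F)(F)F.CO[C:8]#[CH:9]>>CO[C:8]1=[CH:9][C@@:3]2(C(F)(F)F)C(=O)O[C@@H:7]1[CH:1]=[CH:5]2`

Each of the two reactions drawn here, read from left to right, is a Diels-Alder reaction of a 2-pyrone with an alkyne.

What stays the same in the methyl member and the trifluoromethyl member is the alkyne partner and the basic ring it adds to. The alkyne carries a methoxy group on C8 and a hydrogen on C9. The pyrone is a six-membered ring with one ring oxygen and a lactone carbonyl beside it. Going round from the carbonyl carbon, the ring runs through C3, C5, C1 and C7 and back to the ring oxygen.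

In both members two new bonds form, C3-C9 and C7-C8, and no bond breaks as drawn. The alkyne bond C9-C8 drops to a double bond. In the ring, C3-C5 and C1-C7 each drop to a single bond, and C5-C1 rises to a double bond.

The one group that changes sits on C3: a methyl group in the methyl member, a trifluoromethyl group in the trifluoromethyl member. C3 gains a bond in the reaction, so the group stands directly on a reacting atom, and the carbonyl carbon is its neighbour on the ring.

The products are bicyclic lactones with C3 and C7 as bridgeheads. Three bridges join them: the lactone carbonyl and ring oxygen, the two carbons C5 and C1, and the two carbons C9 and C8, with the methoxy group still on C8. C3 ends up as a quaternary carbon that keeps its methyl or trifluoromethyl group.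

Every barrier below is computed at B3LYP-D3(BJ)/def2-SVP in the gas phase; both kinds of energy rest on the geometries computed at B3LYP-D3(BJ)/def2-SVP, and the harmonic frequencies are computed there too; either member's barrier starts from the separated molecules; no lower barrier is named where the two lie within 1.0 kcal/mol; a zero-point-corrected energy holds the electronic energy and the zero-point energy of the harmonic vibrations.

In electronic energy the barrier is 17.9 kcal/mol for the methyl member and 16.6 kcal/mol for the trifluoromethyl member, a gap of 1.3 kcal/mol with the trifluoromethyl member as the lower.

For the methyl member the barrier in the zero-point-corrected energy is 18.5 kcal/mol, for the trifluoromethyl member it is 17.3 kcal/mol; the gap is 1.2 kcal/mol, and the lower barrier is the trifluoromethyl member's.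

Going from electronic energy to the zero-point-corrected energy, the barrier of the methyl member moves by +0.6 kcal/mol, that of the trifluoromethyl member by +0.7 kcal/mol; the gap, the trifluoromethyl member's barrier less the methyl member's, goes from -1.3 kcal/mol to -1.2 kcal/mol: a move of 0.1 kcal/mol.

Among 533 counted pairs that 315 reactions of the class form, 0.7 kcal/mol is the median size of a barrier's move and 0.2 kcal/mol that of a gap's; eight of ten gaps move by 0.3 kcal/mol or less; 344 of the pairs have a gap that is called in electronic energy: in the zero-point-corrected energy the order is kept in 336 of these, turned round in none and too close to call in 8; the count holds this pair too.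

When a further pair of the class is taken up, carry the gap over from electronic energy to the zero-point-corrected energy unchanged and allow 0.3 kcal/mol, which covers eight cases of ten; the barriers themselves move at least twice as far: 0.7 kcal/mol in the median against 0.2 kcal/mol; none of these numbers says how accurate the harmonic treatment is.

Worked on this pair: a move of 0.1 kcal/mol, within the 0.3 kcal/mol that eight of ten keep; the trifluoromethyl member has the lower barrier in electronic energy and in the zero-point-corrected energy alike: the order holds.

How often such an estimate holds was counted on some computed cases of the class; for further cases it may hold less often.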